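Both paths begin at one ring, `C[C@@:1]1([CH:6]=O)[CH:4]=[CH:2][CH:3]=[C:5]1Br`. It is a cyclopentadiene: five ring carbons and two ring double bonds, C4-C2 and C3-C5. C1 is the saturated ring carbon, and it holds a methyl group and a formyl group whose carbon is C6. Bromine stands on C5, and hydrogen stands on C4. C4 and C5 are the two ring neighbours of C1. In each path the formyl group leaves C1 and moves to one of these neighbours in one reaction step, so C6-C1 breaks in both. The ring double bonds have to move with it.

The fork lies in which neighbour takes the formyl group. The shift away from the group runs `C[C@@:1]1([CH:6]=O)[CH:4]=[CH:2][CH:3]=[C:5]1Br>>C[C:1]1=[C:5](Br)[CH:3]=[CH:2][C@H:4]1[CH:6]=O`. Here C6-C4 forms. C1-C5 and C2-C3 rise to double bonds, while C4-C2 and C3-C5 drop to single bonds. In the product, `C[C:1]1=[C:5](Br)[CH:3]=[CH:2][C@H:4]1[CH:6]=O`, bromine stays on a double-bonded ring carbon, and C4 holds hydrogen and the formyl group.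

The shift onto the substituted carbon is drawn from the mirror image of the same ring, with the same atom labels, though either enantiomer can take either path: `C[C@:1]1([CH:6]=O)[CH:4]=[CH:2][CH:3]=[C:5]1Br>>C[C:1]1=[CH:4][CH:2]=[CH:3][C@@:5]1(Br)[CH:6]=O`. Here C6-C5 forms. C1-C4 and C3-C2 rise to double bonds, while C5-C3 and C2-C4 drop to single bonds. In the product, `C[C:1]1=[CH:4][CH:2]=[CH:3][C@@:5]1(Br)[CH:6]=O`, C5 holds both bromine and the formyl group.

That leaves several open questions for anyone planning around this ring. How far have the bonds moved at each saddle point? How high is each barrier? Does the carbon bearing bromine take the formyl group with the same barrier as the carbon bearing hydrogen? Where do the two products lie against the starting ring?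

Start with the bonds, and with the terms used for them: by bond order is meant the Wiberg bond order in the IAO basis, by charge the IAO charge, at B3LYP-D3(BJ)/def2-SVP. Follow the shift away from the group to its saddle point. C6-C4 stands at 46% of its change in bond order at the transition state of the shift away from the group path, and C6-C1 stands at 52% of its change in bond order. Now take the other route to its saddle point. C6-C5 stands at 43% of its change in bond order at the transition state of the shift onto the substituted carbon path, and C6-C1 stands at 57% of its change in bond order.

Next come the heights, and the convention for them: unless something else is named, an energy here is an electronic energy at ωB97M-V/def2-TZVP on geometries from B3LYP-D3(BJ)/def2-SVP in the gas phase and a barrier is counted from the reactant at its lowest located minimum. Setting the two routes side by side, going from the shift onto the substituted carbon path to the shift away from the group path lowers the barrier in electronic energy above the reactant at its lowest located minimum at ωB97M-V/def2-TZVP//B3LYP-D3(BJ)/def2-SVP in the gas phase by 2.0 kcal/mol, from 16.8 kcal/mol to 14.8 kcal/mol. On these numbers, the shift away from the group path is favoured over the shift onto the substituted carbon path, of the paths computed.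

What sets the two saddle points apart? Start with where each stands along its path: the transition state is central in both paths. Then look at the atoms the formyl group is leaving behind and carrying with it: the two paths are about the same in the charge on C6 and the charge on C1, all at the transition state. The ring carbon receiving the group is a different atom in each route, and the computed charges there are C4 with a charge of -0.15 e at the transition state of the shift away from the group path, against C5 with a charge of -0.08 e at the transition state of the shift onto the substituted carbon path.

How do the two products compare with the starting ring? The reaction energy in electronic energy between the reactant and the product, each at its lowest located minimum at ωB97M-V/def2-TZVP//B3LYP-D3(BJ)/def2-SVP in the gas phase on the shift onto the substituted carbon path, 0.8 kcal/mol, is higher than that on the shift away from the group path, -1.5 kcal/mol.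

Finally, the level used for the geometries gives its own pair of barriers: the barrier in electronic energy above the reactant at its lowest located minimum at B3LYP-D3(BJ)/def2-SVP in the gas phase on the shift onto the substituted carbon path, 16.3 kcal/mol, is higher than that on the shift away from the group path, 13.9 kcal/mol.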